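What sits on the reacting atoms? In `[H]/N=[CH:5]\[C:8](O)=[C:6](\C)[O:7]C`, C5 is the carbon of an imine: it bears one hydrogen and a double bond to a nitrogen that bears a hydrogen of its own. Its neighbour C8 carries a hydroxyl group and a double bond to C6, and C6 carries a methyl group and the methoxy oxygen O7. The step as drawn is `[H]/N=[CH:5]\[C:8](O)=[C:6](\C)[O:7]C>>[H]/N=[CH:5]\[O:7]C.C[C:6]#[C:8]O`. The steps classed with this one are steps that start from one molecule, taken from a public data set and computed anew; they share one pattern of bonds with it: a carbon-oxygen bond forms, a carbon-carbon bond breaks, a carbon-oxygen bond breaks and a carbon-carbon double bond becomes a triple bond. The sorting looks at the changing bonds and at which of them share an atom, at nothing beyond in the molecule; the members hold up to 10 non-hydrogen atoms.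

Which bonds change in this molecule? C5-O7 forms, between the imine carbon and the methoxy oxygen. C8-C5 breaks, and C6-O7 breaks. C8-C6 rises to a triple bond.

What shape do the reacting atoms take at the saddle point? There C5, C8, C6 and O7 form a ring of four atoms, in that order round the ring.

What comes out of the step? One molecule gives two. In `[H]/N=[CH:5]\[O:7]C`, C5 bears O7 where it bore C8. In `C[C:6]#[C:8]O`, the new triple bond joins C8, with its hydroxyl group, to C6, with its methyl group.

Measured from the minimum at the reactant end of the path, the two barriers share one level, B3LYP-D3(BJ)/def2-SVP in the gas phase, which also gave geometries and harmonic frequencies; in this class one molecule passes through the saddle point. The energy that vibrations keep at absolute zero, the zero-point energy, differs between starting point and saddle point: that difference is added to the electronic barrier. This step's barrier: 87.3 kcal/mol in electronic energy, 84.6 kcal/mol with zero-point energy; the correction is -2.7 kcal/mol. The class is counted over 78 steps: their median correction is -3.4 kcal/mol, and four in five of them fall between -4.2 kcal/mol and -2.4 kcal/mol; the step told here lies inside that range. A margin of 1.0 kcal/mol around the electronic barrier less 3.4 kcal/mol took in at least four in five of these steps: keep it for a further step. For this step the median correction gives 83.9 kcal/mol, the computed barrier 84.6 kcal/mol: a gap of 0.7 kcal/mol, inside the margin.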